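`C[C:7](=[S:5])[O:9][c:6]1ccccc1Oc1ccccc1>>C[C:7]([S:5][c:6]1ccccc1Oc1ccccc1)=[O:9]`

`C[C:7](=[S:5])[O:9][c:6]1ccccc1-c1cccc(F)c1>>C[C:7]([S:5][c:6]1ccccc1-c1cccc(F)c1)=[O:9]`

The two reactions shown share their class: either one, taken from left to right as drawn, is a 1,3 shift of an aryl group from oxygen to sulfur in O-aryl thiono compounds.

The single change between the two structures lies on the benzene ring that carries C6: the phenoxy member has a phenoxy group there, and the 3-fluorophenyl member has a 3-fluorophenyl group in its place. The phenoxy group is attached through its ether oxygen, and the 3-fluorophenyl group through a direct carbon-carbon bond between the two rings, with its fluorine meta to that bond. The left-hand side of each reaction is a thiono compound: C7 bears a methyl group, a double bond to S5 and a single bond to O9, and O9 links C7 to the ring atom C6. The right-hand side of each reaction is an isomer of it in which S5 links C7 to C6 and O9 is a terminal carbonyl oxygen on C7. The right-hand side has the new bond C6-S5, and C6-O9 is lost. Between the same atoms of the chain, C7-S5 drops to a single bond and O9-C7 rises to a double bond. On both sides of both reactions the changed group stands on the ring carbon next to C6, an atom whose bonds change.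

The four reaction energies are electronic energies, computed for the gas phase; lower means more negative or less positive, and a lower member is named only where the two differ by more than 1.0 kcal/mol; at neither level is a structure relaxed again: reactants and products stand as optimised at B3LYP-D3(BJ)/def2-SVP; one definition serves both members: right-hand side less left-hand side, taken between the reactant and the product, each at its lowest located minimum.

For the reaction energy at B3LYP-D3(BJ)/def2-SVP the calculation returns -11.9 kcal/mol for the phenoxy member and -9.6 kcal/mol for the 3-fluorophenyl member; the difference comes to 2.3 kcal/mol, and the lower value belongs to the phenoxy member.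

Taken at B3LYP-D3(BJ)/def2-TZVP, the reaction energy is -14.4 kcal/mol in the phenoxy member's case and -12.1 kcal/mol in the 3-fluorophenyl member's; the difference comes to 2.3 kcal/mol, and the lower value belongs to the phenoxy member.

Run the 3-fluorophenyl member's reaction forwards and the phenoxy member's backwards, on paper: the energy of that exchange is the 3-fluorophenyl member's reaction energy less the phenoxy member's.

On going from B3LYP-D3(BJ)/def2-SVP to B3LYP-D3(BJ)/def2-TZVP the reaction energy of the phenoxy member shifts by -2.5 kcal/mol, the one of the 3-fluorophenyl member by -2.5 kcal/mol: the difference stays at +2.3 kcal/mol, the same to the tenth.

Within the class (160 counted pairs from 145 reactions), one reaction energy shifts by 2.4 kcal/mol and a pair's difference by 0.1 kcal/mol (median sizes); in eight pairs out of ten the difference changes by 0.4 kcal/mol at most; for the 60 pairs that can be ranked at B3LYP-D3(BJ)/def2-SVP, the ranking at B3LYP-D3(BJ)/def2-TZVP is the same in 51, reversed in none and too close to call in 9; the pairs counted for the class include this pair.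

For a pair of the class that was not counted, the difference at B3LYP-D3(BJ)/def2-SVP serves as the estimate at B3LYP-D3(BJ)/def2-TZVP, to within 0.4 kcal/mol eight times out of ten; in 51 of the 60 ranked pairs the lower member stays the same; single reaction energies are shifted at least twice as much, 2.4 kcal/mol against 0.1 kcal/mol in the median; the 0.4 kcal/mol reflects how the differences scatter, not how accurate either level is.

The rule holds exactly here: the difference is the same to the tenth at both settings; the phenoxy member stays the lower member, at B3LYP-D3(BJ)/def2-SVP and at B3LYP-D3(BJ)/def2-TZVP.

How often such an estimate holds was counted on some computed cases of the class; for further cases it may hold less often.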